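A: Take the bonds to be made and broken in `COC(=O)C1(C)CC[C:9](=[O+:1][O-:6])[CH2:8]C1>>COC(=O)[C@@]1(C)CC[C:9]([O:1][OH:6])=[CH:8]C1`: H8-O6 forms and H8-C8 breaks.

B: And the rest of the drawing?

A: C8-C9 rises to a double bond and C9-O1 drops to a single bond. On the left O1 carries a formal positive charge and O6 a formal negative charge; on the right both oxygens are neutral, and the chain of O1, O6 and H8 hangs on C9.

B: So H8 travels from a ring carbon to the end oxygen. What carries the two reacting carbons?

A: A six-membered carbon ring, on both sides of the arrow. C8 and C9 are neighbours in it, and the methyl and ester groups share the ring carbon across from C9.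

B: How would you class the step?

A: The step drawn here, read from left to right, is a 1,4-shift of a hydrogen from the syn alkyl group of a carbonyl oxide to its end oxygen.

B: Where do the structures come from?

A: The saddle point and the minima on both sides were optimised at B3LYP-D3(BJ)/def2-SVP in the gas phase. Every other level is a single point on those structures.

B: Then three questions stay open. How high is the barrier at each level, what is the reaction energy at each, and how far does each barrier stand from the one at the geometry's own level?

A: Here the level is B3LYP-D3(BJ)/def2-SVP in the gas phase, energies are told in electronic energy and a barrier is measured from the reactant at its lowest located minimum, save where something else is named. The calculation gives a 15.1 kcal/mol barrier above the reactant at its lowest located minimum, in electronic energy at B3LYP-D3(BJ)/def2-SVP in the gas phase.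

B: Now the other levels, one functional after another.

A: The series opens with a 17.7 kcal/mol barrier above the reactant at its lowest located minimum, in electronic energy at B3LYP/6-31G(d)//B3LYP-D3(BJ)/def2-SVP in the gas phase. Beside it stands a 17.8 kcal/mol barrier above the reactant at its lowest located minimum, in electronic energy at B3LYP-D3(BJ)/6-31G(d)//B3LYP-D3(BJ)/def2-SVP in the gas phase. The next entry is a 15.9 kcal/mol barrier above the reactant at its lowest located minimum, in electronic energy at M06-2X/def2-TZVP//B3LYP-D3(BJ)/def2-SVP in the gas phase. Then comes a 15.1 kcal/mol barrier above the reactant at its lowest located minimum, in electronic energy at ωB97X-D/def2-SVP//B3LYP-D3(BJ)/def2-SVP in the gas phase. The series closes with a 16.9 kcal/mol barrier above the reactant at its lowest located minimum, in electronic energy at ωB97X-D/def2-TZVP//B3LYP-D3(BJ)/def2-SVP in the gas phase.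

B: And the reaction energies, in that order?

A: The geometry's own level has a reaction energy of -18.0 kcal/mol between the reactant and the product, each at its lowest located minimum, in electronic energy at B3LYP-D3(BJ)/def2-SVP in the gas phase. The series continues with a reaction energy of -14.7 kcal/mol between the reactant and the product, each at its lowest located minimum, in electronic energy at B3LYP/6-31G(d)//B3LYP-D3(BJ)/def2-SVP in the gas phase. Beside it stands a reaction energy of -14.3 kcal/mol between the reactant and the product, each at its lowest located minimum, in electronic energy at B3LYP-D3(BJ)/6-31G(d)//B3LYP-D3(BJ)/def2-SVP in the gas phase. The next entry is a reaction energy of -22.1 kcal/mol between the reactant and the product, each at its lowest located minimum, in electronic energy at M06-2X/def2-TZVP//B3LYP-D3(BJ)/def2-SVP in the gas phase. Then comes a reaction energy of -19.1 kcal/mol between the reactant and the product, each at its lowest located minimum, in electronic energy at ωB97X-D/def2-SVP//B3LYP-D3(BJ)/def2-SVP in the gas phase. The series closes with a reaction energy of -17.6 kcal/mol between the reactant and the product, each at its lowest located minimum, in electronic energy at ωB97X-D/def2-TZVP//B3LYP-D3(BJ)/def2-SVP in the gas phase.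

B: That leaves the third question. How far does each barrier stand from the one at the geometry's own level?

A: Taking the levels in the order used so far, with B3LYP-D3(BJ)/def2-SVP as the reference, B3LYP/6-31G(d)//B3LYP-D3(BJ)/def2-SVP gives a barrier, counted from the reactant at its lowest located minimum, that is 2.6 kcal/mol higher, in electronic energy in the gas phase. For the next level, with B3LYP-D3(BJ)/def2-SVP as the reference, B3LYP-D3(BJ)/6-31G(d)//B3LYP-D3(BJ)/def2-SVP gives a barrier, counted from the reactant at its lowest located minimum, that is 2.7 kcal/mol higher, in electronic energy in the gas phase.

B: And the remaining three?

A: With B3LYP-D3(BJ)/def2-SVP as the reference, M06-2X/def2-TZVP//B3LYP-D3(BJ)/def2-SVP moves the barrier, counted from the reactant at its lowest located minimum, by no more than 0.8 kcal/mol, in electronic energy in the gas phase: the two values count as about the same. Then, from B3LYP-D3(BJ)/def2-SVP to ωB97X-D/def2-SVP//B3LYP-D3(BJ)/def2-SVP the barrier, counted from the reactant at its lowest located minimum, moves by 0.0 kcal/mol: the two values count as about the same; both barriers are in electronic energy in the gas phase. For the final level, with B3LYP-D3(BJ)/def2-SVP as the reference, ωB97X-D/def2-TZVP//B3LYP-D3(BJ)/def2-SVP gives a barrier, counted from the reactant at its lowest located minimum, that is 1.8 kcal/mol higher, in electronic energy in the gas phase.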